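Exam question: trace the step `[CH2:1]=[N+:2]=[N-:5].CC(=O)c1ccc([C:3]#[CH:4])cc1>>CC(=O)c1ccc([C:3]2=[CH:4][N:5]=[N:2][CH2:1]2)cc1` along its path from the reactant end to the product end, and state where its transition state lies and how high its barrier stands.

At the reactant end of the path the two partners are `[CH2:1]=[N+:2]=[N-:5]` and `CC(=O)c1ccc([C:3]#[CH:4])cc1`. In the first, a chain of three atoms runs C1, N2, N5: C1 carries two hydrogens and is double bonded to N2, N2 bears a formal positive charge, and N2 is double bonded to N5, which bears a formal negative charge. In the second, C3 and C4 share a triple bond; C4 carries one hydrogen, and C3 stands on a benzene ring that holds an acetyl group in the para position. As drawn, from left to right, this step is a 1,3-dipolar cycloaddition of a diazo compound to an alkyne.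

The right side of the reaction is `CC(=O)c1ccc([C:3]2=[CH:4][N:5]=[N:2][CH2:1]2)cc1`. Two bonds form, C1-C3 and N5-C4, and the drawn product holds a ring of five atoms: C1, N2, N5, C4, C3. In that ring C1 carries its two hydrogens and is joined by single bonds to N2 and C3, and C4 keeps its hydrogen. C1-N2 drops to a single bond. C3-C4 is drawn triple on the left and double on the right. The drawn product carries no formal charges, and the benzene ring and the acetyl group are drawn alike on both sides.

For what comes next, unless something else is named, barriers are counted from the complex of the two partners and given in electronic energy, in the gas phase, at B3LYP-D3(BJ)/def2-SVP. For the bonds, the charges are IAO charges and the bond orders are of Wiberg's kind, in the IAO basis.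

The atoms to watch are C1 with C3 and N5 with C4. In the calculation, at 4% of the stretch of the path in which the bonds change, the electronic energy at B3LYP-D3(BJ)/def2-SVP in the gas phase is 10.3 kcal/mol above the complex of the two partners, with C1-C3 at 2.62 Å (bond order 0.07), N5-C4 at 2.54 Å (0.07).

Where does the transition state lie? The transition state comes at 32% of the stretch of the path in which the bonds change. How does it rank on the scale from early to late? Early or late is judged here by the bond orders: on average the two forming bonds have come 27% of their way at the transition state (early under 40%, late over 60%), which makes it early; the place on the way, in per cent of the stretch, is a second measure. The path runs in one stage.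

How high is the barrier? The calculation finds a barrier that comes to 18.0 kcal/mol above the complex of the two partners, in electronic energy at B3LYP-D3(BJ)/def2-SVP in the gas phase. A second level of theory gives a barrier that comes to 19.8 kcal/mol above the complex of the two partners, in electronic energy at ωB97M-V/def2-TZVP//B3LYP-D3(BJ)/def2-SVP in the gas phase.

Then C1-C3 and N5-C4 are again the bonds to look at: at 96% of the stretch of the path in which the bonds change, the electronic energy at B3LYP-D3(BJ)/def2-SVP in the gas phase is 38.1 kcal/mol below the complex of the two partners, with C1-C3 at 1.53 Å (bond order 0.98), N5-C4 at 1.56 Å (1.01). The point at 96% of that stretch is not the path's end: its energy stands 13.1 kcal/mol above the minimum at the product end of the path. The whole step has a reaction energy that comes to -51.2 kcal/mol between the minima at the two ends of the path, in electronic energy at B3LYP-D3(BJ)/def2-SVP in the gas phase.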